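Question: for the rearrangement `C/[CH:4]=[C:6](\N)[NH:8][CH2:2]C>>[H]/[N:8]=[C:6](\N)[CH:4](C)[CH2:2]C`, what would somebody who sees only the structures say about the transition state and its barrier, and what does the calculation give?

The forecaster thought at once of an alkyl shift in which the carbon of the ethyl group would leave nitrogen for the alkene carbon of the neighbouring double bond. The forecaster reasoned that the migrating carbon would have to be partly bonded to both of its partners within a ring of four atoms. It reasoned that the orbital phases should disfavour such a shift, and that the barrier should therefore be high. The forecaster argued that the second amino group could help somewhat, since it might stabilise the charges that would build up as the bond to nitrogen stretches. The forecaster judged that the product should be the more stable side, and that this would pull the transition state toward the reactant. It reasoned that the four-centre geometry should nevertheless force both partial bonds to be long and close to each other in length, with the forming bond expected to be the longer. The forecaster concluded that the transition state would be central.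

The drawn structures give the frame for what comes next. In the reactant `C/[CH:4]=[C:6](\N)[NH:8][CH2:2]C` the methylene carbon C2 is bonded to N8, N8 is bonded to C6, and C6 is doubly bonded to C4. In the product `[H]/[N:8]=[C:6](\N)[CH:4](C)[CH2:2]C` C2 is bonded to C4. Between the two pictures C2-C4 forms and C2-N8 breaks. N8-C6 rises to a double bond, and C6-C4 drops to a single bond. The reacting atoms C2, N8, C6 and C4 make up a ring of four atoms at the saddle point.

The RGD1 data set gives the saddle point and the energies: electronic energies at B3LYP-D3/TZVP in the gas phase, each side as the set optimised it. Ours, on the set's geometries, are the bond orders (Wiberg, IAO basis) and the IAO charges, at B3LYP-D3(BJ)/def2-SVP. The set assigned the saddle point to this reaction with a trained classifier, and it reports no path followed from it at a DFT level.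

At the saddle point the calculation gives lengths of 2.54 Å for C2-C4 and 2.23 Å for C2-N8 at the transition state. The migrating carbon is tied to its two partners by a bond order of 0.37 for C2-C4 and a bond order of 0.42 for C2-N8. In the three-atom unit the calculation gives a bond order of 1.45 for N8-C6 and a bond order of 1.30 for C6-C4. On how much of its change each bond to C2 has made: C2-C4 has made 37% of its change in bond order, and C2-N8 has made 58% of its change in bond order. On the pair as a whole: the two forming and breaking bonds have made 48% of their change in bond order on average. The charges come out as -0.13 e on C2, -0.52 e on N8 and -0.29 e on C4.

Now the energies. The calculation gives a barrier of 76.9 kcal/mol above the reactant. For the whole step it gives a -15.3 kcal/mol reaction energy. For the way back it gives a 92.2 kcal/mol reverse barrier above the product.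

The verdicts, item by item. On the forming bond: the blind forecast of 2.15 Å for C2-C4 at the transition state is 0.39 Å shorter than the calculated value. On the breaking bond: the forecast of 2.05 Å for C2-N8 is 0.18 Å shorter than the calculated value. On the position of the transition state: the blind forecast that the transition state would be central holds: this is a central transition state. On the height of the barrier: the blind forecast of 42.0 kcal/mol for the barrier lies 34.9 kcal/mol under the calculated value.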